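`C[C:1](C)=[C:7]=O.CCC[CH:2]=[O:8]`

Two new bonds, C1-C2 and C7-O8, have to be made in `C[C:1](C)=[C:7]=O.CCC[CH:2]=[O:8]>>CCC[C@@H:2]1[C:1](C)(C)[C:7](=O)[O:8]1`. No bond breaks: C1-C7 drops to a single bond, and C2-O8 drops to a single bond.

Start with the left-hand partner, `C[C:1](C)=[C:7]=O`, a ketene. C1 carries two methyl groups and a double bond to C7. C7 carries a second double bond, to its own oxygen, which has no label, and it bears no hydrogen. The right-hand partner, `CCC[CH:2]=[O:8]`, is butanal: a straight chain of three carbons ends on C2, which bears one hydrogen and a double bond to O8.

Each partner brings one double bond to the reaction: C1-C7 from the ketene, C2-O8 from the aldehyde. Pair the labels across the two partners: C1 goes with C2, and C7 goes with O8. Carbon meets carbon at one end, and carbon meets oxygen at the other.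

Now count what each atom holds in `CCC[C@H:2]1[O:8][C:7](=O)[C:1]1(C)C`. C1 keeps both methyl groups and its link to C7, and takes C2 as a new neighbour, so it ends with four carbon neighbours and no hydrogen. C2 keeps its hydrogen and its propyl chain and now binds C1 and O8; with four different neighbours it is a stereocentre in the product as drawn. C7 keeps its unlabelled oxygen as a carbonyl group and takes O8 as a new neighbour, so the ketene carbon has become the carbonyl carbon of an ester. Walk round the product from C1 to C2, on to O8, on to C7 and back to C1: that is a four-membered ring, a lactone, with two ring atoms from each partner. No atom leaves, and the product holds every atom of both partners.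

The drawings give the bonds; the height of the barrier on the way to this ring has to come from the calculation.

No structure was relaxed in a solvent: each number there rests on single points at the gas-phase geometries and is set against the gas phase; energies are electronic, at B3LYP-D3(BJ)/def2-SVP, the barrier counted from the complex of the two partners; 0.5 kcal/mol or less counts as about the same. The calculation finds a barrier of 27.5 kcal/mol in the gas phase for this step. With the conductor-like model, acetonitrile lowers the barrier by 2.8 kcal/mol; toluene lowers it by 1.4 kcal/mol. With SMD, acetonitrile lowers the barrier by 3.3 kcal/mol; toluene lowers it by 1.7 kcal/mol. For each solvent the two continuum models, the conductor-like one and SMD, give barriers within 0.5 kcal/mol of each other. By charge is meant the IAO charge. The labelled atoms are C1 and C7 of the ketene and C2 and O8 of the aldehyde: C1-C2 forms, C7-O8 forms, C1-C7 drops to a single bond and C2-O8 drops to a single bond. Signs aside, the labelled atoms bear 0.14 e less charge at the transition state than at the reactant end of the path. In every 100 steps computed alike whose labelled atoms bear over 0.10 e less charge, signs aside, at the transition state, acetonitrile in the conductor-like model lowers the barrier in 31, raises it in 34 and leaves it about the same in 35: this step belongs to the 31 with the lower barrier; in SMD acetonitrile lowers this step's barrier.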